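`N#CC[N:9]=[N+:4]=[N-:3].CC(=O)[C:1](C)=[CH2:7]>>CC(=O)[C@:1]1(C)[N:3]=[N:4][N:9](CC#N)[CH2:7]1`

`N#CC[N:9]=[N+:4]=[N-:3].C[C:1](C)=[CH2:7]>>C[C:1]1(C)[N:3]=[N:4][N:9](CC#N)[CH2:7]1`

As drawn, from left to right, either reaction is a 1,3-dipolar cycloaddition of an azide to an alkene.

In both reactions the azide partner is the same molecule, azidoacetonitrile: a chain of three nitrogen atoms, N9, N4 and N3, in which N9 carries a cyanomethyl group and N3 is the terminal atom. The alkene partner in both has a methylene end, C7, doubly bonded to C1, and C1 carries a methyl group that is common to the two. Two bonds form in both reactions: N9-C7 joins the substituted nitrogen to the methylene end, and N3-C1 joins the terminal nitrogen to the other alkene carbon. No connection between two atoms breaks in the drawing. C7-C1 drops to a single bond, and N9-N4 drops to a single bond. The one group that is changed stands on C1, an atom of the new bond N3-C1. In the acetyl member it is an acetyl group, bonded to C1 through its carbonyl carbon. In the methyl member it is a second methyl group, and the alkene is isobutene. The products are five-membered rings, triazolines, with the ring atoms N3, N4, N9, C7 and C1 and a double bond between N3 and N4. N9 keeps its cyanomethyl group. C1 holds a methyl group and the acetyl group in the acetyl member's product, and two methyl groups in the methyl member's.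

The kind of energy and the medium stay the same throughout: electronic energy, in the gas phase; a barrier means, for both members, the height above the separated molecules; which barrier is the lower is said only for gaps over 1.0 kcal/mol; no structure is optimised anew for either level: the geometries are those of B3LYP-D3(BJ)/def2-SVP.

At B3LYP/def2-SVP, the acetyl member has a barrier of 18.1 kcal/mol and the methyl member one of 20.5 kcal/mol: the acetyl member has the lower one, by 2.4 kcal/mol.

The barriers at B3LYP-D3(BJ)/def2-SVP are 10.8 kcal/mol for the acetyl member and 13.2 kcal/mol for the methyl member: the two lie 2.4 kcal/mol apart, and the acetyl member has the lower barrier.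

The acetyl member's barrier moves by -7.3 kcal/mol from B3LYP/def2-SVP to B3LYP-D3(BJ)/def2-SVP, the methyl member's by -7.3 kcal/mol; the gap, the methyl member's barrier less the acetyl member's, stays at +2.4 kcal/mol: no move, to the tenth.

Taking the counted pairs of the class together, 490 pairs of 505 reactions, 7.5 kcal/mol is the median size of a barrier's move and 0.6 kcal/mol that of a gap's; eight of ten gaps move by 1.3 kcal/mol or less; counted over the 267 pairs whose gap is called at B3LYP/def2-SVP: the same order at B3LYP-D3(BJ)/def2-SVP in 218, the other order in 1, too close to call in 48; this pair is among those counted.

As for a further pair of this class, the gap at B3LYP/def2-SVP carries over to B3LYP-D3(BJ)/def2-SVP as it is, within 1.3 kcal/mol in eight cases of ten; a single barrier is another matter: its median move, 7.5 kcal/mol, is at least twice the gap's, 0.6 kcal/mol; none of these numbers says how accurate either level is.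

This pair's gap moves by 0.0 kcal/mol, within the 1.3 kcal/mol that eight of ten keep; the order of the two holds, with the acetyl member the lower at B3LYP/def2-SVP as at B3LYP-D3(BJ)/def2-SVP.

How often such an estimate holds was counted on some computed cases of the class; for further cases it may hold less often.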